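Which bonds have to be made and broken in `C1CC1/[CH:9]=[S+:4]/[O-:7].CC(C)(C)[C:5]#[CH:2]>>CC(C)(C)[C:5]1=[CH:2][C@H:9](C2CC2)[S:4][O:7]1`, and what do the reacting atoms carry?

The step drawn here, read from left to right, is a 1,3-dipolar cycloaddition of a sulfine (a thiocarbonyl oxide) to an alkyne. This sulfine has two forms, and this step starts from the one with the larger group on carbon across from the oxygen; its barrier and reaction energy count from that form alone.

C9-C2 forms, O7-C5 forms, and no bond breaks. C9-S4 drops to a single bond, and C2-C5 drops to a double bond. In the sulfine, C9 carries one hydrogen and a cyclopropyl group; S4 bears the formal positive charge and O7 the formal negative charge. The alkyne is terminal: C2 carries one hydrogen and C5 a tert-butyl group. The oxygen end of the sulfine ends up on the substituted alkyne carbon, and the carbon end on the unsubstituted one. Both formal charges are absent from the product, where S4 is a neutral divalent sulfur between C9 and O7. The product's ring runs C5, C2, C9, S4, O7. C9 is a stereocentre in the product, drawn as a single configuration.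

The structures are the gas-phase ones throughout, and a solvent model is laid on them in single-point calculations; barriers are told in electronic energy, at B3LYP-D3(BJ)/def2-SVP; a barrier is counted from the separated molecules. This step's barrier is 8.4 kcal/mol in the gas phase and 10.4 kcal/mol in a conductor-like polarizable continuum model of toluene: the change of medium shifts the barrier by +2.0 kcal/mol. Taking the 695 counted steps of the class together, the barrier shifts by a median of +1.7 kcal/mol, in eight of ten steps by +0.9 kcal/mol to +2.3 kcal/mol; this step is one of the counted; it lies within that span. For a further step that belongs to this class, to get the barrier in the conductor-like model of toluene, add 1.7 kcal/mol to the one in the gas phase; the margin that goes with the estimate is 0.8 kcal/mol, the span's greatest distance from the median; the margin takes up the spread of the shift: how near a continuum model comes to a real solvent is another matter. For the step at hand, 8.4 kcal/mol plus 1.7 kcal/mol gives 10.1 kcal/mol, beside 10.4 kcal/mol computed in the conductor-like model of toluene, a distance of 0.3 kcal/mol, inside the margin; the barrier in the gas phase, left as it is, lies 2.0 kcal/mol from the value computed in the conductor-like model of toluene. The def2-SVP basis is too small for the bonds of oxidised sulfur. This step's gas-phase barrier is better taken from ωB97M-V/def2-TZVP, which on the same geometries gives 18.8 kcal/mol.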